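`C/[N+:8]([O-:7])=[CH:5]/c1ccccc1Cl.c1cc([C:9]#[CH:1])co1`

The ring in which the bonds change holds five atoms at the saddle point, C5, N8, O7, C1 and C9, and the step around it is drawn as `C/[N+:8]([O-:7])=[CH:5]/c1ccccc1Cl.c1cc([C:9]#[CH:1])co1>>C[N:8]1[O:7][CH:1]=[C:9](c2ccoc2)[C@@H:5]1c1ccccc1Cl`. As drawn, from left to right, this step is a 1,3-dipolar cycloaddition of a nitrone to an alkyne.

What can be read off before any energy is asked for? On the left, C5 is double-bonded to N8, which carries the formal positive charge, while O7 carries the negative one. C5 also bears the chlorinated benzene ring. In the second molecule, C9 bears the furan ring and is triple-bonded to C1. Two bonds form, C5-C9 and O7-C1. C5-N8 drops to a single bond and C9-C1 drops to a double bond.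

The saddle point and the minima on both sides were optimised at B3LYP-D3(BJ)/def2-SVP, and every other level is a single point on those geometries. A careful reader has three things to ask. How high is the barrier at each level? What reaction energy does each level give? How far does each single-point barrier lie from the barrier of the level that supplied the geometries?

First the convention: here the level is B3LYP-D3(BJ)/def2-SVP in the gas phase, energies are told in electronic energy and a barrier is measured from the separated molecules, save where something else is named. The starting figure is a barrier that comes to 10.7 kcal/mol in electronic energy above the separated molecules at B3LYP-D3(BJ)/def2-SVP in the gas phase. What do the single points say? The first of them brings a barrier that comes to 23.0 kcal/mol in electronic energy above the separated molecules at B3LYP/6-31G(d)//B3LYP-D3(BJ)/def2-SVP in the gas phase. Beside it stands a barrier that comes to 23.1 kcal/mol in electronic energy above the separated molecules at B3LYP/def2-SVP//B3LYP-D3(BJ)/def2-SVP in the gas phase. A sceptic then asks for other functionals, each with its own basis set. One answer is a barrier that comes to 14.6 kcal/mol in electronic energy above the separated molecules at PBE0-D3(BJ)/def2-TZVP//B3LYP-D3(BJ)/def2-SVP in the gas phase. Another is a barrier that comes to 14.8 kcal/mol in electronic energy above the separated molecules at M06-2X/6-311+G(d,p)//B3LYP-D3(BJ)/def2-SVP in the gas phase. The remaining single point delivers a barrier that comes to 16.7 kcal/mol in electronic energy above the separated molecules at ωB97X-D/6-311+G(d,p)//B3LYP-D3(BJ)/def2-SVP in the gas phase.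

Now the other end of the step: what lies between the two sides? The calculation arrives at a reaction energy that comes to -45.7 kcal/mol in electronic energy between the separate, relaxed molecules of the two sides at B3LYP-D3(BJ)/def2-SVP in the gas phase. The first pair of single points brings a reaction energy that comes to -36.9 kcal/mol in electronic energy between the separate, relaxed molecules of the two sides at B3LYP/6-31G(d)//B3LYP-D3(BJ)/def2-SVP in the gas phase and a reaction energy that comes to -35.9 kcal/mol in electronic energy between the separate, relaxed molecules of the two sides at B3LYP/def2-SVP//B3LYP-D3(BJ)/def2-SVP in the gas phase. The next one comes out with a reaction energy that comes to -46.8 kcal/mol in electronic energy between the separate, relaxed molecules of the two sides at PBE0-D3(BJ)/def2-TZVP//B3LYP-D3(BJ)/def2-SVP in the gas phase. Then there is a reaction energy that comes to -45.3 kcal/mol in electronic energy between the separate, relaxed molecules of the two sides at M06-2X/6-311+G(d,p)//B3LYP-D3(BJ)/def2-SVP in the gas phase, and beside it a reaction energy that comes to -45.6 kcal/mol in electronic energy between the separate, relaxed molecules of the two sides at ωB97X-D/6-311+G(d,p)//B3LYP-D3(BJ)/def2-SVP in the gas phase.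

That leaves the third question, the size and sign of each shift in the barrier. Taking the levels in the same order, from B3LYP-D3(BJ)/def2-SVP to B3LYP/6-31G(d)//B3LYP-D3(BJ)/def2-SVP the barrier, counted from the separated molecules, rises by 12.3 kcal/mol; both barriers are in electronic energy in the gas phase. For the neighbouring basis set, from B3LYP-D3(BJ)/def2-SVP to B3LYP/def2-SVP//B3LYP-D3(BJ)/def2-SVP the barrier, counted from the separated molecules, rises by 12.4 kcal/mol; both barriers are in electronic energy in the gas phase. Turning to the other functionals, from B3LYP-D3(BJ)/def2-SVP to PBE0-D3(BJ)/def2-TZVP//B3LYP-D3(BJ)/def2-SVP the barrier, counted from the separated molecules, rises by 3.9 kcal/mol; both barriers are in electronic energy in the gas phase. Next, from B3LYP-D3(BJ)/def2-SVP to M06-2X/6-311+G(d,p)//B3LYP-D3(BJ)/def2-SVP the barrier, counted from the separated molecules, rises by 4.1 kcal/mol; both barriers are in electronic energy in the gas phase. Finally, from B3LYP-D3(BJ)/def2-SVP to ωB97X-D/6-311+G(d,p)//B3LYP-D3(BJ)/def2-SVP the barrier, counted from the separated molecules, rises by 6.0 kcal/mol; both barriers are in electronic energy in the gas phase.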